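A: Look at `C(c1ccc([c:4]c1OC[CH:3]=[CH2:5])Nc1c2n(ncn1)cc(c2C)C(=O)OC)(C)C>>[CH:3]1COc2c(ccc([c:4]2[CH2:5]1)Nc1ncnn2cc(C(OC)=O)c(c12)C)C(C)C`. C4 is the open-valence ring carbon of the aryl radical. One neighbour of C4 bears the allyloxy group, and the other bears the amino group.

B: And the allyl group itself?

A: Its chain runs from the oxygen through a methylene to C3, and C5 is the terminal methylene carbon.

B: Which bonds change?

A: C5-C4 forms, and C5-C3 drops to a single bond. In the product the open valence sits on C3. The drawing shows a six-membered ring closure by an aryl radical on an allyl group.

B: What would one expect from the structures alone?

A: The forecaster reasoned that the aryl radical was very reactive and poorly stabilized. It expected an early transition state with a long forming bond. The forecaster thought the short tether would make it hard for the radical orbital to reach C5, and that should add to the barrier. It expected the tether to make the forming bond slightly tighter than in an addition between two separate molecules. The allyl group would also have to rotate, and that should add to the barrier too.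

B: How long is the forming bond at the transition state?

A: The optimised structure has a C5-C4 length of 2.31 Å in the transition structure. The forecast of 2.30 Å for C5-C4 lay 0.01 Å too short.

B: And the alkene bond?

A: The calculation finds C5-C3 measuring 1.32 Å in the path's first minimum, C5-C3 measuring 1.35 Å at the saddle point and C5-C3 measuring 1.48 Å at the path's end. The closed ring has C5-C4 of length 1.51 Å in the path's last minimum.

B: How high is the barrier?

A: Both geometries and energies stem from OrbMol v2 (a neural network potential). Barriers count from the minimum at the start of the path, as gas-phase electronic energy. The ring closure requires a 6.5 kcal/mol barrier. The blind forecast of 8.5 kcal/mol for the barrier came out 2.0 kcal/mol too high. The barrier rests on a single initial conformer.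

B: Where does the step finish?

A: The step comes out with a -38.6 kcal/mol reaction energy from start to end of the path. The potential was trained to match ωB97M-V/def2-TZVPD.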